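Begin with what the forecaster could see, and what it could not. It saw the structures, the bonds that change, the level and the medium, and it saw no number of the calculation. You start from the same place. Here is the reaction as drawn: `C[C:1](=[CH2:7])[C:6](F)=[CH2:3].COC(OC)[CH:4]=[O:2]>>COC(OC)[C@H:4]1[CH2:3][C:6](F)=[C:1](C)[CH2:7][O:2]1`.

The step drawn here, read from left to right, is a hetero-Diels-Alder reaction of a diene with a heterodienophile. Partner A is `[CH2:7]=[C:1](C)[C:6](=[CH2:3])F`, which bears C1, C3, C6 and C7, and partner B is `COC([CH:4]=[O:2])OC`, which bears O2 and C4.

Read the labels with me. In partner A, C7 and C3 are the two methylene ends, C1 bears the methyl group and C6 bears the fluorine. In partner B, C4 is the aldehyde carbon, double bonded to O2, and it bears the dimethoxymethyl group. Which bonds form? C3-C4 and C7-O2 form, and a ring of six atoms closes in the product, with a double bond between C1 and C6, while C1-C7, C3-C6 and C4-O2 drop from double to single bonds.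

What would you reason from there? The forecaster reasoned that C4 was the electrophilic end of the dienophile. It expected the acetal group to make that carbon a little more electrophilic. The fluorine on C6 should push electron density toward C3, and the methyl on C1 should do the same toward C7, more weakly. The forecaster concluded that C3 would attack C4 with the oxygen end lagging. It expected the carbon-oxygen bond to be stretched well beyond the carbon-carbon bond at the transition state. The forecaster judged the carbonyl group a poor dienophile. It expected the substituents to lower the barrier somewhat. The forecaster pictured the transition state roughly midway between reactants and product. It concluded that this was central. It guessed a value for the barrier and a length for each forming bond.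

What does the calculation make of all this? Take the lengths. The optimised saddle point has C3-C4 measuring 2.05 Å at the transition state. The forecast of 2.05 Å for C3-C4 proved exactly right, which counts as a hit. At the oxygen end, the same structure has C7-O2 measuring 2.06 Å. The forecast of 2.40 Å for C7-O2 proved 0.34 Å too long. Beside these stand C3-C4 measuring 1.54 Å at the product end of the path and C7-O2 measuring 1.42 Å.

A word on terms before the next question: bond orders are Wiberg bond orders in the IAO basis and charges are IAO charges, at B3LYP-D3(BJ)/def2-SVP. How far have the bonds come? Along the carbon chain of partner A stand a bond order of 1.33 for C6-C1 at the transition state, a bond order of 1.38 for C3-C6 and a bond order of 1.47 for C1-C7. The carbonyl group of partner B comes with a bond order of 1.45 for C4-O2. The forming bonds have a bond order of 0.47 for C3-C4 and a bond order of 0.33 for C7-O2. In terms of progress, C3-C4 stands at 47% of its change in bond order, and C7-O2 stands at 34% of its change in bond order. On average the two forming bonds stand at 40% of their change in bond order. For the two bonds as a pair, the calculation reports a synchronicity of 0.83 at the transition state. The blind forecast that the transition state would be central holds: the saddle point is central. Along the path the bonds change in one stage.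

Now the energy. Unless something else is named, barriers are counted from the separated molecules and given in electronic energy with zero-point energy, in the gas phase, at ωB97M-V/def2-TZVP//B3LYP-D3(BJ)/def2-SVP.

Where do the frontier orbitals stand? The gap from the HOMO of partner A to the LUMO of partner B at B3LYP-D3(BJ)/def2-SVP, 5.4 eV, is smaller than the gap from the HOMO of partner B to the LUMO of partner A at B3LYP-D3(BJ)/def2-SVP, 6.0 eV.

What does it cost to distort the partners, and what comes back? The 24.2 kcal/mol of electronic energy to distort partner A, the 14.7 kcal/mol of electronic energy to distort partner B and the electronic interaction energy of -24.5 kcal/mol between them add up to the barrier of 14.4 kcal/mol in electronic energy above the separated molecules at B3LYP-D3(BJ)/def2-SVP in the gas phase.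

And the far end of the step? The calculation arrives at a reaction energy of -26.7 kcal/mol between the separate, relaxed molecules of the two sides, in electronic energy with zero-point energy at ωB97M-V/def2-TZVP//B3LYP-D3(BJ)/def2-SVP in the gas phase.

How high is the barrier? With the saddle point and the minima on both sides kept as optimised at B3LYP-D3(BJ)/def2-SVP, the barrier in electronic energy with zero-point energy above the separated molecules in the gas phase comes to 16.4 kcal/mol at B3LYP-D3(BJ)/def2-SVP, 15.7 kcal/mol at B3LYP-D3(BJ)/6-31G(d), 18.7 kcal/mol at M06-2X/6-31G(d), 20.0 kcal/mol at ωB97X-D/def2-SVP and 23.4 kcal/mol at ωB97M-V/def2-TZVP. The blind forecast of 26.5 kcal/mol for the barrier in electronic energy with zero-point energy above the separated molecules at ωB97M-V/def2-TZVP//B3LYP-D3(BJ)/def2-SVP in the gas phase proved 3.1 kcal/mol too high.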